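Question: for the exchange `C=[CH2:8].[H]/N=[C:5](\C)[O:2]O>>[H]/N=[C:5](\C)[CH:8]=C.O[OH:2]`, what does a look at the structures alone lead one to forecast for the barrier, for the position of the migrating hydrogen and for the place of the transition state on the path, and what does the calculation give for each?

The forecaster could see the two reactants, the two products, the list of bonds that change, and what was asked. It could see no energy, no length and no charge from the calculation. To name the molecules, partner A is `C=[CH2:8]`, which bears H8 and C8, and partner B is `[H]/N=[C:5](\C)[O:2]O`, which bears O2 and C5. As drawn, C8 is a doubly bonded carbon that carries H8. C5 is the imine carbon, and it carries a methyl group, the imine nitrogen and the peroxide oxygen O2. C5-C8 forms and O2-H8 forms. C8-H8 breaks and C5-O2 breaks. The products are the vinyl imine `[H]/N=[C:5](\C)[CH:8]=C` and `O[OH:2]`. At the transition state the reacting atoms C5, C8, H8 and O2 make a ring of four atoms.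

The forecaster reasoned that nothing in the partners should make this exchange easy. It thought the vinylic bond to hydrogen would be among the strongest of its kind, and it thought the peroxide oxygen would be a poor base for pulling H8 away. The forecaster judged that the imine carbon should be open to attack by the alkene, and that the peroxide unit could leave reasonably well. The forecaster argued that a hydrogen crossing a four-membered arrangement of atoms would still cost a great deal, and its guessed barrier rested on that argument. For the energy balance the forecaster pictured a strong and a weaker bond traded for two bonds of roughly equal worth, so that the reaction should come out about even. The forecaster inferred that the transition state would therefore lie in the middle of the path. It expected H8 to sit roughly midway between C8 and O2, and it reasoned that H8 should lie somewhat closer to oxygen since the bond from oxygen to hydrogen would be the shorter one at equilibrium.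

Now the calculation, beginning with geometry. The bond being given up starts with a C8-H8 distance of 1.09 Å at the reactant end of the path, and the optimised saddle point has a C8-H8 distance of 1.35 Å at the transition state. The forecast of 1.38 Å for C8-H8 was 0.03 Å too long, which counts as a hit. On the receiving side the same structure shows an O2-H8 distance of 1.27 Å, and the path ends with an O2-H8 distance of 0.97 Å at the product end of the path. For this second contact of H8, the blind forecast of 1.22 Å for O2-H8 at the transition state was 0.05 Å too short, which counts as a hit. The heavy-atom part of the ring has a C5-C8 distance of 1.87 Å and a C5-O2 distance of 1.69 Å. The saddle point carries a single imaginary frequency of 1629i cm-1. Within that mode, of the stretching of the four forming and breaking bonds in the imaginary mode, C8-H8 makes up 52%, and of the stretching of the four forming and breaking bonds in the imaginary mode, O2-H8 makes up 47%.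

How high is the climb? A convention is needed here: barriers are counted from the complex of the two partners; unless something else is named they are given in electronic energy, in the gas phase, at ωB97M-V/def2-TZVP//B3LYP-D3(BJ)/def2-SVP. The two ends of the path are linked by a reaction energy in electronic energy between the minima at the two ends of the path at ωB97M-V/def2-TZVP//B3LYP-D3(BJ)/def2-SVP in the gas phase that comes to 0.7 kcal/mol. With another functional on the same geometries the computation yields a barrier of 85.9 kcal/mol in electronic energy above the complex of the two partners at M06-2X/def2-TZVP//B3LYP-D3(BJ)/def2-SVP in the gas phase. The reference value is a barrier of 85.6 kcal/mol in electronic energy above the complex of the two partners at ωB97M-V/def2-TZVP//B3LYP-D3(BJ)/def2-SVP in the gas phase. The blind forecast of 52.0 kcal/mol for the barrier in electronic energy above the complex of the two partners at ωB97M-V/def2-TZVP//B3LYP-D3(BJ)/def2-SVP in the gas phase was 33.6 kcal/mol too low.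

What remains is where on the path the saddle point stands. For the quantities used, charges are IAO charges and bond orders are Wiberg bond orders in the IAO basis, at B3LYP-D3(BJ)/def2-SVP. Bond by bond, C5-C8 has made 49% of its change in bond order at the transition state, and C5-O2 has made 45% of its change in bond order. For the two bonds to hydrogen, C8-H8 has made 56% of its change in bond order, and O2-H8 has made 42% of its change in bond order. On average the four forming and breaking bonds stand at 48% of their change in bond order. On the place of the saddle point, the blind forecast that the transition state would be central holds: this is a central transition state.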